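The forecaster thought at once of how the two molecules would meet.

The step as drawn is `c1ccc([C:7]#[N+:1][CH2-:6])cc1.C/[CH:3]=[CH:4]\C=O>>C[C@H:3]1[C:7](c2ccccc2)=[N:1][CH2:6][C@H:4]1C=O`. The step drawn here, read from left to right, is a 1,3-dipolar cycloaddition of a nitrile ylide to an alkene. Partner A is `[CH2-:6][N+:1]#[C:7]c1ccccc1`, which bears N1, C6 and C7, and partner B is `C/[CH:3]=[CH:4]\C=O`, which bears C3 and C4.

What can be read off the drawing? In partner A, N1 stands between C7, which bears the phenyl group, and C6, a methylene end. In partner B, C3 bears the methyl group, C4 bears the formyl group, and a double bond joins the two. The new bonds are C7-C3 and C6-C4. C3-C4 drops to a single bond, and N1-C7 drops from a triple to a double bond. The product is a five-membered ring.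

Would the atoms that meet be well matched? The forecaster reasoned that C6 would carry most of the nucleophilic character of partner A, with C7 as the electrophilic end, but this premise is probably mistaken, as the nucleophilic end of such a nitrile ylide is usually the nitrile carbon, here C7. It expected C3 to be the most electron-poor position of the alkene and C4 to be less so. From its premise about C6, the forecaster argued that the drawn pairing would keep the best-matched ends apart, with a large coefficient on C6 meeting a smaller one on C4 and a smaller one on C7 meeting a large one on C3.

Which contact should be the tighter one? The forecaster concluded that the two forming bonds would stay fairly balanced, with C6-C4 somewhat the shorter. It reasoned that the carbanion end would, on the same premise, be the more reactive one and that C4 would be open to approach. It thought that C7 would be held back by the meeting of its phenyl group with the methyl group on C3 and by the need to bend the linear dipole. The forecaster guessed a distance for each contact on these grounds.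

How high should the climb be? The forecaster reasoned that the formyl group would withdraw electron density from the whole alkene and keep the climb in check. It thought that the methyl group on C3 would add slightly to it. The forecaster assumed a start from a prereactive complex of the two partners and guessed a figure from there.

Where should the transition state stand between the two ends of the path? The forecaster concluded that it would be central.

What comes out for the climb? The setting, unless another is named: free energy (harmonic, 1 atm), ωB97M-V/def2-TZVP//B3LYP-D3(BJ)/def2-SVP, the gas phase, with a barrier measured from the complex of the two partners. For this step the calculation gives a barrier that comes to 9.9 kcal/mol above the complex of the two partners, in free energy (harmonic, 1 atm) at ωB97M-V/def2-TZVP//B3LYP-D3(BJ)/def2-SVP in the gas phase. The blind forecast of 20.0 kcal/mol for the barrier in free energy (harmonic, 1 atm) above the complex of the two partners at ωB97M-V/def2-TZVP//B3LYP-D3(BJ)/def2-SVP in the gas phase came out 10.1 kcal/mol too high. The step as a whole carries a reaction energy that comes to -59.3 kcal/mol between the minima at the two ends of the path, in free energy (harmonic, 1 atm) at ωB97M-V/def2-TZVP//B3LYP-D3(BJ)/def2-SVP in the gas phase.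

Which frontier pairing lies closer? The computed orbitals include the HOMO of partner A at -5.4 eV at B3LYP-D3(BJ)/def2-SVP and the LUMO of partner B at -1.7 eV at B3LYP-D3(BJ)/def2-SVP. The opposite pairing draws on the HOMO of partner B at -6.9 eV at B3LYP-D3(BJ)/def2-SVP and the LUMO of partner A at -1.6 eV at B3LYP-D3(BJ)/def2-SVP. The gap from the HOMO of partner B to the LUMO of partner A at B3LYP-D3(BJ)/def2-SVP, 5.3 eV, is larger than the gap from the HOMO of partner A to the LUMO of partner B at B3LYP-D3(BJ)/def2-SVP, 3.7 eV.

What of the two forming bonds at the saddle point? The optimised structure has a C7-C3 distance of 2.32 Å at the transition state. The forecast of 2.45 Å for C7-C3 came out 0.13 Å too long, which counts as a hit. The other contact comes in with a C6-C4 distance of 2.70 Å. The forecast of 2.25 Å for C6-C4 came out 0.45 Å too short. For scale, the closed ring has a C7-C3 distance of 1.53 Å at the product end of the path and a C6-C4 distance of 1.55 Å.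

Charges and bond orders come next. By bond order is meant the Wiberg bond order in the IAO basis, by charge the IAO charge, at B3LYP-D3(BJ)/def2-SVP. One end of partner A has -0.08 e on C7 at the reactant end of the path, then 0.04 e on C7 at the transition state. The other end has -0.28 e on C6 at the reactant end of the path, then -0.22 e on C6 at the transition state. In partner B the calculation has -0.06 e on C3 at the reactant end of the path, then -0.09 e on C3 at the transition state. Its neighbour has -0.21 e on C4 at the reactant end of the path, then -0.24 e on C4 at the transition state.

How far has the step come at its saddle point? The new contacts show a C7-C3 bond order of 0.27 and a C6-C4 bond order of 0.14. The bonds present in the partners show a C3-C4 bond order of 1.58 and a C6-N1 bond order of 1.52. C7-C3 stands at 26% of its change in bond order, and C6-C4 stands at 14% of its change in bond order. On average the two forming bonds stand at 20% of their change in bond order, with a synchronicity of 0.70 at the transition state. The blind forecast that the transition state would be central does not hold: this is an early transition state.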